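First look at the structures: `COC(=O)c1ccc([C:7](/[CH:3]=[CH:2]\[CH:1]=[CH2:5])=[CH2:4])cc1>>COC(=O)c1ccc([C:7]2=[CH:3][CH:2]=[CH:1][CH2:5][CH2:4]2)cc1`. The forecaster thought that the cis C2-C3 double bond would bring the end carbons C5 and C4 within reach.

The step drawn here, read from left to right, is a 6 pi electrocyclic ring closure.

I read the drawing before anything else. The open chain runs C4, C7, C3, C2, C1, C5. C7 carries the aryl ring. The ester group sits para on that ring. C5-C4 forms. That is the one new bond. C7-C4 drops to a single bond. So does C2-C3. So does C5-C1. C3-C7 rises to a double bond. So does C1-C2. The product holds a six-membered carbon ring.

What about the barrier? The forecaster reasoned that an unsubstituted parent triene would set the scale. It reasoned that the aryl group on C7 would stay conjugated from open chain to ring, so its effect on the barrier should be small. The forecaster thought that the ester group would be too remote from the forming bond to do more than nudge the number. The forecaster concluded that this barrier should come in slightly below the parent's.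

And the new bond? The forecaster pictured a long C5-C4 contact at the transition state, with weak overlap between the ends.

And the look of the transition state? The forecaster argued that a moderately exothermic closure should keep much triene character at that point. It concluded that the transition state would be early.

That is the whole forecast. I turn to the calculation now, one item at a time. I start with the saddle point. The computed structure has a single imaginary frequency of 530i cm-1.

Energies next. I fix the convention. The setting, unless another is named: electronic energy, ωB97M-V/def2-TZVP//B3LYP-D3(BJ)/def2-SVP, the gas phase, with a barrier measured from the minimum at the reactant end of the path.

I take the climb. The calculation gives a 23.3 kcal/mol barrier in electronic energy above the minimum at the reactant end of the path at ωB97M-V/def2-TZVP//B3LYP-D3(BJ)/def2-SVP in the gas phase. The blind forecast of 28.0 kcal/mol for the barrier in electronic energy above the minimum at the reactant end of the path at ωB97M-V/def2-TZVP//B3LYP-D3(BJ)/def2-SVP in the gas phase proved 4.7 kcal/mol too high.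

Now the balance between the two ends. It comes to a -26.7 kcal/mol reaction energy in electronic energy between the minima at the two ends of the path at ωB97M-V/def2-TZVP//B3LYP-D3(BJ)/def2-SVP in the gas phase.

Next, the geometry of the new bond. In the optimised structure I find a C5-C4 distance of 2.27 Å at the transition state. The forecast of 2.15 Å for C5-C4 proved 0.12 Å too short, which counts as a hit. The closed ring carries a C5-C4 distance of 1.53 Å at the product end of the path.

Now the electrons. I fix the terms here. By bond order is meant the Wiberg bond order in the IAO basis, by charge the IAO charge, at B3LYP-D3(BJ)/def2-SVP.

The end carbons come first. I read -0.27 e on C5 at the reactant end of the path and -0.27 e on C5 at the transition state. On the other end carbon I read -0.28 e on C4 at the reactant end of the path and -0.27 e on C4 at the transition state.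

Now, how far have the bonds come? The saddle point has C5-C4 with a bond order of 0.41. C5-C4 has made 41% of its change in bond order. Among the bonds drawn double in the open chain I read C5-C1 with a bond order of 1.50, C2-C3 with a bond order of 1.47 and C7-C4 with a bond order of 1.43. Among those drawn single I read C1-C2 with a bond order of 1.40 and C3-C7 with a bond order of 1.34. Along the path the bonds change in one stage.

That leaves the look of the transition state. The blind forecast that the transition state would be early does not hold: the transition state is central.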